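Look at the drawn reactant with me, `C=[C:6](O)[N:5](C)[NH:8][CH3:9]`. What sits on the reacting atoms? C6 is the inner carbon of an enol: it carries a hydroxyl group, a double bond to a terminal methylene carbon, and a single bond to N5. N5 bears a methyl group of its own and is joined to N8. N8 carries one hydrogen and the methyl carbon C9, and H9 is one of the hydrogens on C9.

What has to happen? Here is the whole step: `C=[C:6](O)[N:5](C)[NH:8][CH3:9]>>C/[N:5]=[NH+:8]\[CH2-:9].[H]/[O+]=[CH:6]\[CH2-]`. C9-H9 breaks. C6-H9 forms. N5-C6 breaks, and the molecule comes apart into two fragments, `[CH2-:9]/[NH+:8]=[N:5]\C` and `[H]/[O+]=[CH:6]\[CH2-]`. Both fragments are drawn with separated formal charges. Count the reacting atoms round, H9, C9, N8, N5, C6: they close a ring of five at the transition state.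

What would you say from the structures alone? A forecaster who saw no number tried it. The forecaster reasoned that the lone pair on N8 would push toward C9 and loosen its bond to H9. It thought that C6, with its hydroxyl and terminal methylene neighbours, would be a reluctant place for the hydrogen to land. The forecaster argued that this mismatch, the small ring and a dipolar product lying well above the reactant should make the climb very costly. It reasoned that the transition state should be late, since the step was expected to run strongly against the energy. The forecaster expected the hydrogen to move out of C9-H9 first, and it expected N5-C6 to give way afterwards. It thought that a single cyclic flow of electrons should tie everything into one stage, with no hidden resting place.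

Now we walk the path. Two conventions before any number. For the energies, barriers are counted from the minimum at the reactant end of the path; unless something else is named they are given in electronic energy, in the gas phase, at B3LYP-D3(BJ)/def2-SVP. For the bonds, by bond order is meant the Wiberg bond order in the IAO basis.

Where is the top, and where do the three bonds stand there? Keep your eye on H9 between its two carbons and on the gap between N5 and C6: 55% into the stretch of the path in which the bonds change, the electronic energy at B3LYP-D3(BJ)/def2-SVP in the gas phase stands at 74.9 kcal/mol above the minimum at the reactant end of the path; C6-H9 is 1.31 Å long (bond order 0.55), C9-H9 is 1.50 Å long (0.40), N5-C6 is 2.03 Å long (0.43). In the calculation that summit is a 74.9 kcal/mol barrier in electronic energy above the minimum at the reactant end of the path at B3LYP-D3(BJ)/def2-SVP in the gas phase. Single points on the same geometries give an 80.9 kcal/mol barrier in electronic energy above the minimum at the reactant end of the path at ωB97M-V/def2-TZVP//B3LYP-D3(BJ)/def2-SVP in the gas phase. On the height, the blind forecast of 50.0 kcal/mol for the barrier in electronic energy above the minimum at the reactant end of the path at B3LYP-D3(BJ)/def2-SVP in the gas phase was 24.9 kcal/mol too low.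

How is the summit placed among the bond changes? The blind forecast that the transition state would be late does not hold: judged by how far the bond changes have come, the transition state is central.

Now the sequence of the two breaking bonds. The forecast that C9-H9 would change before N5-C6 along the path stays open: the calculation does not settle it.

Does the path pause anywhere on the way? The forecast that the path would run in one stage holds: along the path the bonds change in one stage.

Go on to the product end and look at the same three distances once again, with the former H9 now sitting on C6 and the two fragments drawing apart: 98% into the stretch of the path in which the bonds change, the electronic energy at B3LYP-D3(BJ)/def2-SVP in the gas phase stands at 52.1 kcal/mol above the minimum at the reactant end of the path; C6-H9 is 1.09 Å long (bond order 0.88), C9-H9 is 1.98 Å long (0.05), N5-C6 is 2.49 Å long (0.05).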